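`C[C:5]1=[C:1](c2ccccc2F)[CH2:6][CH:11]=[CH:9][CH2:10]1`

On the diene ring, a methyl group sits on C5 and a phenyl ring carrying fluorine beside its point of attachment sits on C1; the double bond C1-C5 joins these two carbons, and each stands next to a reacting carbon, C1 to C6 and C5 to C10. The step as drawn is `C[C:5]1=[C:1](c2ccccc2F)[CH2:6][CH:11]=[CH:9][CH2:10]1>>C[c:5]1[c:1](-c2ccccc2F)[cH:6][cH:11][cH:9][cH:10]1.[H][H]`. The step drawn here, read from left to right, is a loss of dihydrogen from a cyclohexa-1,4-diene to an arene.

The left side is one molecule, the diene `C[C:5]1=[C:1](c2ccccc2F)[CH2:6][CH:11]=[CH:9][CH2:10]1`, a six-membered ring in which C6 and C10 are the two methylene carbons. C6 is also bonded to C11 and C10 to C9, and C9-C11 is the ring's other double bond. The right side holds two molecules: the arene `C[c:5]1[cH:10][cH:9][cH:11][cH:6][c:1]1-c1ccccc1F`, with its methyl group and its fluorine-bearing phenyl ring on neighbouring ring carbons, and dihydrogen `[H][H]`. The one new bond is H6-H10, joining a hydrogen from C6 to a hydrogen from C10. Two bonds are gone: H6-C6 and C10-H10. C6 and C10 each keep one hydrogen. C6-C1, C6-C11, C5-C10 and C10-C9, all single in the diene, gain double-bond character in the arene ring. C1-C5 and C9-C11, drawn double in the diene, are arene ring bonds on the product side.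

The energies are electronic, in the gas phase; the geometries come from B3LYP-D3(BJ)/def2-SVP and stay the same at both levels; each reaction energy is taken between the separate, relaxed molecules of the two sides. For this step the calculation gives a reaction energy of -2.6 kcal/mol at B3LYP/def2-SVP and of -1.4 kcal/mol at B3LYP-D3(BJ)/def2-SVP: a shift of +1.2 kcal/mol. Within the class, over 117 counted steps, the shift has its median at +1.3 kcal/mol; +1.2 kcal/mol to +1.9 kcal/mol holds eight of ten; this step, one of those counted, lies at the lower end of that span. On a further step of the class, the class's rule gives its reaction energy at B3LYP-D3(BJ)/def2-SVP as the one at B3LYP/def2-SVP plus 1.3 kcal/mol; the margin is 0.6 kcal/mol, that span's farthest reach from its median; such a margin covers the move from one level to the other and says nothing of the error left at the second. This step by the rule: -2.6 kcal/mol plus 1.3 kcal/mol comes to -1.3 kcal/mol; at B3LYP-D3(BJ)/def2-SVP the calculation gives -1.4 kcal/mol; the difference, 0.1 kcal/mol, is inside the margin.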